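What barrier does the step `O=Cc1cccc([C:9]#[N+:2][S-:1])c1.C[CH:4]=[CH2:5]>>C[C@H:4]1[C:9](c2cccc(C=O)c2)=[N:2][S:1][CH2:5]1` face, and how does its transition state look?

The forecaster reasoned from the structures alone that the nitrile sulfide should be a reactive dipole and that propene should be a poor partner for it. As drawn, from left to right, this step is a 1,3-dipolar cycloaddition of a nitrile sulfide to an alkene. Partner A is `O=Cc1cccc([C:9]#[N+:2][S-:1])c1`, which bears S1, N2 and C9, and partner B is `[CH2:5]=[CH:4]C`, which bears C4 and C5. The aryl ring on C9 carries a formyl group in the meta position, C4 carries the methyl group of propene, and C5 is its methylene end. The new bonds are C9-C4 and S1-C5. In the drawing, C4-C5 drops to a single bond and C9-N2 goes from a triple to a double bond. The product holds a five-membered ring with sulfur and nitrogen as neighbours.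

A barrier above the complex of the two partners should then lie between what a reactive dipole and a poor partner each suggest. The forecaster judged the ring closure strongly exothermic, and it concluded that the transition state should be early. The forecaster pictured both forming bonds as still long at that point. It expected S1-C5 to be the longer of the two because sulfur is a large atom.

The optimised saddle point comes with a single imaginary frequency of 339i cm-1, and the path runs in one stage. The forming bonds come next. The structure shows C9-C4 measuring 2.28 Å at the transition state, and the forecast of 2.20 Å for C9-C4 was 0.08 Å too short, which counts as a hit. At the sulfur end it has S1-C5 measuring 2.74 Å, and the forecast of 2.60 Å for S1-C5 was 0.14 Å too short, which counts as a hit. The product minimum has C9-C4 measuring 1.53 Å at the product end of the path and S1-C5 measuring 1.85 Å.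

How far have the bonds come at the saddle point? Bond orders are Wiberg bond orders in the IAO basis, at B3LYP-D3(BJ)/def2-SVP. In the calculation, C9-C4 has made 28% of its change in bond order at the transition state, and S1-C5 has made 26% of its change in bond order. The bond order of C9-C4 at the transition state, 0.27, and that of S1-C5, 0.26, are about the same. The two drawn multiple bonds stand at a bond order of 2.11 for C9-N2 at the transition state and a bond order of 1.66 for C4-C5. On average the two forming bonds stand at 27% of their change in bond order. The blind forecast that the transition state would be early holds: the transition state is early.

What remains is the height of the climb. Turning to energies, the level is ωB97M-V/def2-TZVP//B3LYP-D3(BJ)/def2-SVP in the gas phase and the energies are given in electronic energy, unless something else is named; a barrier is counted from the complex of the two partners. The frontier orbitals of the first molecule are the HOMO of partner A at -6.0 eV at B3LYP-D3(BJ)/def2-SVP and the LUMO of partner A at -2.5 eV at B3LYP-D3(BJ)/def2-SVP. Those of the second are the HOMO of partner B at -7.0 eV at B3LYP-D3(BJ)/def2-SVP and the LUMO of partner B at 0.4 eV at B3LYP-D3(BJ)/def2-SVP. The gap from the HOMO of partner A to the LUMO of partner B at B3LYP-D3(BJ)/def2-SVP, 6.4 eV, is larger than the gap from the HOMO of partner B to the LUMO of partner A at B3LYP-D3(BJ)/def2-SVP, 4.5 eV.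

What does it cost to bring the two molecules into the shape of the saddle point? The electronic distortion energy of partner B at B3LYP-D3(BJ)/def2-SVP in the gas phase, 5.3 kcal/mol, is smaller than that of partner A, 15.3 kcal/mol. The 15.3 kcal/mol of electronic energy to distort partner A, the 5.3 kcal/mol of electronic energy to distort partner B and the electronic interaction energy of -15.2 kcal/mol between them add up to the barrier of 5.4 kcal/mol in electronic energy above the separated molecules at B3LYP-D3(BJ)/def2-SVP in the gas phase.

Next comes the effect of a surrounding medium on that climb. Going from the gas phase to the SMD (solvation model based on density) continuum model of acetonitrile at B3LYP-D3(BJ)/def2-SVP, in electronic energy, raises the barrier, counted from the separated molecules, by 2.8 kcal/mol. Going from the gas phase to the SMD (solvation model based on density) continuum model of toluene at B3LYP-D3(BJ)/def2-SVP, in electronic energy, raises the barrier, counted from the separated molecules, by 2.2 kcal/mol.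

For the step as a whole, the calculation has a -48.5 kcal/mol reaction energy in electronic energy between the minima at the two ends of the path at ωB97M-V/def2-TZVP//B3LYP-D3(BJ)/def2-SVP in the gas phase. Last comes the height asked for in the question. The step faces a barrier in electronic energy above the complex of the two partners at ωB97M-V/def2-TZVP//B3LYP-D3(BJ)/def2-SVP in the gas phase that comes to 15.3 kcal/mol. The blind forecast of 12.0 kcal/mol for the barrier in electronic energy above the complex of the two partners at ωB97M-V/def2-TZVP//B3LYP-D3(BJ)/def2-SVP in the gas phase was 3.3 kcal/mol too low.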